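Which bonds change in `O=[C:6]1[NH:7][C@H:8](O)[CH2:1]1>>O[CH:8]=[CH2:1].O=[C:6]=[NH:7]`, and what barrier does the calculation give for this step?

In this step the reactant `O=[C:6]1[CH2:1][C@@H:8](O)[NH:7]1` carries a carbonyl oxygen on C6, one hydrogen on N7, a hydroxyl group and one hydrogen on C8, and two hydrogens on C1. Steps of two public data sets, computed anew, with the same pattern of forming, breaking and order-changing bonds between the same elements make up its class.

The reactant is a four-membered cyclic amide, a beta-lactam, with its ring running C6, N7, C8, C1 and back to C6. C6 is the amide carbonyl carbon and is bonded to N7 and to the methylene carbon C1. C8 stands between N7 and C1 and bears the nitrogen and the hydroxyl group on one carbon, a hemiaminal centre, and it is the one stereocentre as drawn. C1 bears nothing beyond its two hydrogens. Reactant and both products are neutral as drawn, and no atom carries a formal charge.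

All four ring bonds change in this step. C1-C6 breaks and C8-N7 breaks. These two bonds share no atom, so the ring parts into two pairs of atoms, C8 with C1 and C6 with N7. C8-C1 rises to a double bond, and N7-C6 rises to a double bond. No new connection arises between atoms that were unbonded in the reactant, and no hydrogen changes its atom. At the saddle point the reacting atoms C1, C6, N7 and C8 form a ring of four atoms. The products are vinyl alcohol `[CH2:1]=[CH:8]O`, whose new carbon-carbon double bond joins C8, with its hydroxyl group and one hydrogen, to C1, a methylene end, and isocyanic acid `[NH:7]=[C:6]=O`, in which C6 bears two double bonds, to oxygen and to N7, and N7 keeps its hydrogen.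

Counted from the minimum at the reactant end of the path: electronic energies, gas phase, geometries from B3LYP-D3(BJ)/def2-SVP throughout. 41.9 kcal/mol at B3LYP/def2-SVP, 41.4 kcal/mol at B3LYP-D3(BJ)/def2-SVP: this step's barrier moves by -0.5 kcal/mol between the two. Of its class 85 steps are computed alike: for them that move has a median of -0.5 kcal/mol, and eight of ten lie between -0.8 kcal/mol and +0.1 kcal/mol: this step lies inside that span. The class's median move, -0.5 kcal/mol, is small: what counts on a next step of this class computed alike is the allowance: the barrier at B3LYP/def2-SVP with the median added came within 0.6 kcal/mol of the barrier at B3LYP-D3(BJ)/def2-SVP in eight of ten or more of these steps. For this step the sum is 41.4 kcal/mol and the barrier at B3LYP-D3(BJ)/def2-SVP 41.4 kcal/mol: 0.0 kcal/mol apart, within the allowance; taken as it is, the barrier at B3LYP/def2-SVP misses that at B3LYP-D3(BJ)/def2-SVP by 0.5 kcal/mol; this step is itself among the 85 steps counted.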